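What did the forecaster have in hand? Only the drawn structures, the list of bonds that change, and the question asked. No energy and no distance from the calculation was available to it. The reactant is `N[c:1]1[cH:6][c:9](N)[nH][cH:8]1`, a five-membered ring with one ring nitrogen and two amino groups, one on C1 and one on C9. The product is `N[C:1]1=[CH:6][C@:9]2(N)N[C@H:8]12`. Reading the two side by side, C9 and C8 are the two carbons next to the ring nitrogen, and C9-C8 forms across it. That closes a ring of three atoms, and C1, C6, C9 and C8 are left as a ring of four.

How would one reason from that alone? The forecaster reasoned that the reactant would give up the delocalization of its ring, lone pair of the nitrogen included. It thought that two small fused rings in the product would be costly to build. The forecaster concluded that the step should run strongly against the energy, and that the transition state should therefore lie close to the product. It expected the amino groups to take something off the cost, but held that they would leave the main expense in place. For the new bond, the forecaster expected a distance already under a nonbonded contact yet still above that of the finished single bond.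

What has to be known to test this? To begin with, the geometry of the saddle point. The calculation gives C9-C8 measuring 1.85 Å at the transition state, to be set beside C9-C8 measuring 1.49 Å at the product end of the path. The saddle point carries a single imaginary frequency of 480i cm-1.

How far has the bonding moved at that point? A convention is needed here: the charges are IAO charges and the bond orders are of Wiberg's kind, in the IAO basis, at B3LYP-D3(BJ)/def2-SVP. The calculation then gives a bond order of 0.52 for C9-C8 at the transition state, and C9-C8 stands at 50% of its change in bond order. Around the ring of four it gives a bond order of 0.99 for C9-C6, a bond order of 1.59 for C6-C1 and a bond order of 1.03 for C1-C8. As for the course of the path, along the path the bonds change in one stage.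

Do the two carbons that join stay alike in charge? The calculation gives C9 with a charge of 0.16 e at the reactant end of the path and C8 with a charge of -0.19 e. At the saddle point it gives C9 with a charge of 0.32 e at the transition state and C8 with a charge of -0.32 e.

Now the energies, and again a convention is owed: barriers are counted from the minimum at the reactant end of the path; unless something else is named they are given in electronic energy, in the gas phase, at ωB97M-V/def2-TZVP//B3LYP-D3(BJ)/def2-SVP. How high is the climb, and does the answer depend on the functional? On this one geometry the barrier in electronic energy above the minimum at the reactant end of the path in the gas phase comes to 83.8 kcal/mol at B3LYP-D3(BJ)/def2-SVP, 81.8 kcal/mol at M06-2X/def2-TZVP and 81.0 kcal/mol at ωB97M-V/def2-TZVP. Where does the path end? The calculation gives a reaction energy of 66.4 kcal/mol in electronic energy between the minima at the two ends of the path at ωB97M-V/def2-TZVP//B3LYP-D3(BJ)/def2-SVP in the gas phase.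

That leaves the three commitments, taken one at a time. On the distance: the blind forecast of 1.90 Å for C9-C8 at the transition state came out 0.05 Å too long, which counts as a hit. On the place of the saddle point along the path: the blind forecast that the transition state would be late does not hold: the transition state is central. On the height: the blind forecast of 76.0 kcal/mol for the barrier in electronic energy above the minimum at the reactant end of the path at ωB97M-V/def2-TZVP//B3LYP-D3(BJ)/def2-SVP in the gas phase came out 5.0 kcal/mol too low.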